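Start at the reactant end of the path, with two separate molecules on the page. One is `CC(=O)[C:1]#[N+:8][O-:9]`: an acetyl group on C1, C1 bound to N8 by a triple bond, and N8 bound to O9. N8 carries the plus charge and O9 the minus charge. The other is `C1C[C:4](=[O:7])C1`: a ring of four carbons, with C4 as the carbonyl carbon and O7 as its oxygen. The full step as drawn is `CC(=O)[C:1]#[N+:8][O-:9].C1C[C:4](=[O:7])C1>>CC(=O)[C:1]1=[N:8][O:9][C:4]2(CCC2)[O:7]1`. As drawn, from left to right, this step is a 1,3-dipolar cycloaddition of a nitrile oxide to a carbonyl group.

Reading across the arrow, two bonds form, C1-O7 and O9-C4. The three atoms C1, N8 and O9 make a chain, and each end of it picks up one atom of the carbonyl group: C1 bonds to O7, O9 bonds to C4. Those two new bonds close a ring of five atoms: C1, N8, O9, C4 and O7. C4 then sits in both rings, the new one and the ring of four carbons, and the acetyl group stays on C1. C1-N8 is drawn triple on the left of the arrow and double on the right, and O7-C4 is drawn double on the left and single on the right. All other atoms keep their bonds as drawn. Three things stay open for anyone holding only this drawing: the height of the climb, where its top stands, and how far the new bonds have come there.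

Numbers need a footing. The level is B3LYP-D3(BJ)/def2-SVP in the gas phase and the energies are given in electronic energy, unless something else is named; a barrier is counted from the complex of the two partners. The bond orders are of Wiberg's kind, in the IAO basis.

Now put a ruler on the two gaps that must close, C1 to O7 and O9 to C4: at 4% of the stretch of the path in which the bonds change the electronic energy at B3LYP-D3(BJ)/def2-SVP in the gas phase is 9.9 kcal/mol above the complex of the two partners, with C1-O7 at 2.29 Å (bond order 0.06), O9-C4 at 2.51 Å (0.07).

How high is the climb? The calculation gives a barrier in electronic energy above the complex of the two partners at B3LYP-D3(BJ)/def2-SVP in the gas phase that comes to 19.1 kcal/mol. Right beside it stands a barrier in electronic energy above the complex of the two partners at ωB97M-V/def2-TZVP//B3LYP-D3(BJ)/def2-SVP in the gas phase that comes to 20.3 kcal/mol.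

Where does the transition state lie? The transition state lies at 40% of the stretch of the path in which the bonds change.

How far have the two forming bonds come at the transition state? The two forming bonds have made 31% of their change in bond order at the transition state, on average: by that measure (under 40% early, over 60% late) it is early; where it lies on the way, in per cent of the stretch, is another measure.

The path runs in one stage.

The ruler goes back on C1 and O7, and on O9 and C4: at 100% of the stretch of the path in which the bonds change the electronic energy at B3LYP-D3(BJ)/def2-SVP in the gas phase is 16.9 kcal/mol below the complex of the two partners, with C1-O7 at 1.39 Å (bond order 1.00), O9-C4 at 1.52 Å (0.86).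

At 100% of that stretch the path is not yet at its end: the energy there lies 3.3 kcal/mol above the minimum at the product end of the path. The step carries a reaction energy in electronic energy between the minima at the two ends of the path at B3LYP-D3(BJ)/def2-SVP in the gas phase that comes to -20.2 kcal/mol. On the same geometries the more reliable ωB97M-V/def2-TZVP gives this step a reaction energy of -28.4 kcal/mol.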